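`C[N-:6][N+:1]#[C:9]C(F)(F)F.CS(=O)(=O)/[CH:7]=[CH:2]/C`

A methyl group sits on N6 and a trifluoromethyl group on C9 at the two ends of one reactant, and a methylsulfonyl group on C7 and a methyl group on C2 at the two ends of the double bond in the other: `C[N-:6][N+:1]#[C:9]C(F)(F)F.CS(=O)(=O)/[CH:7]=[CH:2]/C>>CS(=O)(=O)[C@@H:7]1[N:6](C)[N:1]=[C:9](C(F)(F)F)[C@H:2]1C`. The step drawn here, read from left to right, is a 1,3-dipolar cycloaddition of a nitrile imine to an alkene. The nitrile imine is an open chain of three heavy atoms, N6, N1 and C9, with a formal negative charge on N6, a formal positive charge on N1, and a triple bond from that middle nitrogen to C9. The alkene is drawn trans: the methylsulfonyl group and the methyl group stand on opposite sides of C2-C7. The product is a single neutral molecule, a five-membered ring with two adjacent nitrogen atoms. Two bonds are new on the product side. C9-C2 forms between the carbon end of the nitrile imine and the alkene carbon that bears the methyl group, and N6-C7 forms between the nitrogen end and the alkene carbon that bears the sulfur. No connection between two atoms is lost outright: C2-C7 drops to a single bond, and the triple bond of the nitrile imine appears as a double bond in the ring. The formal charges are gone from the product. C7 and C2 are stereocentres there, each drawn with a defined configuration. Each reaction energy is the difference between the separate, relaxed molecules of the two sides: what the product side has, less what the reactant side has; in this class two molecules become one; a single level serves throughout, B3LYP-D3(BJ)/def2-SVP in the gas phase, for geometries and harmonic frequencies too; 298.15 K, every species an ideal gas at 1 atm. A correction of +20.0 kcal/mol leads from this step's reaction energy of -74.2 kcal/mol in electronic energy to -54.2 kcal/mol in free energy. Two molecules end as one, so free motion has turned into vibration: the entropy term alone comes to +16.5 kcal/mol; the remaining +3.5 kcal/mol of the correction comes from zero-point energy and thermal enthalpy. Leaving the class aside and counting all 22,021 computed steps in which two molecules become one, none larger than 28 non-hydrogen atoms, the correction has a median of +18.1 kcal/mol, and four in five lie between +16.1 kcal/mol and +19.7 kcal/mol; for a step whose class is not counted, that gives: electronic reaction energy plus 18.1 kcal/mol, margin 2.0 kcal/mol. That count is mostly of cycloadditions, though, and a whole class of any kind can lie outside its margin, often at about 15 kcal/mol. Counting this class alone, 324 steps give a median correction of +19.0 kcal/mol, four in five between +18.1 kcal/mol and +20.4 kcal/mol; this step lies inside that range. Knowing the class sharpens the estimate: add 19.0 kcal/mol to the electronic reaction energy of a further step to reach the one in free energy, margin 1.4 kcal/mol, as far as that range reaches from the median; it is the correction's spread that the margin measures: how accurate the reaction energy is at this level is another matter. For this step the count of molecules alone leads to -56.1 kcal/mol, the calculation to -54.2 kcal/mol: a gap of 1.9 kcal/mol, inside the count's margin of 2.0 kcal/mol. With the class's median instead, -74.2 kcal/mol plus 19.0 kcal/mol makes -55.2 kcal/mol, 1.0 kcal/mol away from the computed -54.2 kcal/mol, inside the class's margin of 1.4 kcal/mol; the nearer estimate is the class's.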